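In `CCC(=O)c1cccc([C:3]#[N+:1][S-:2])c1.Br[C:4]#[CH:9]>>CCC(=O)c1cccc(-[c:3]2[n:1][s:2][c:4](Br)[cH:9]2)c1` two bonds have to be made, C3-C9 and S2-C4, and none has to be broken outright. One reactant, `CCC(=O)c1cccc([C:3]#[N+:1][S-:2])c1`, carries an aryl ring with two groups meta to each other: a propanoyl group and the unit of C3, N1 and S2. In that unit C3 is triply bonded to N1, N1 bears a formal positive charge and S2 a formal negative one, so this reactant is a nitrile sulfide. The other reactant, `[CH:9]#[C:4]Br`, is a terminal alkyne: C4 carries the bromine, C9 carries the hydrogen, and a triple bond joins the two. The drawing fixes the orientation. C3, the carbon attached to the aryl ring, bonds to C9, the carbon with the hydrogen, and S2 bonds to C4, the carbon with the bromine. The nitrogen-sulfur bond stays, so N1 and S2 remain neighbours.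

The product, `CCC(=O)c1cccc(-[c:3]2[cH:9][c:4](Br)[s:2][n:1]2)c1`, is an isothiazole, a five-membered ring of three carbons, one nitrogen and one sulfur, drawn with no formal charges. Going round that ring from C3, the atoms run N1, S2, C4, C9 and back to C3, with the aryl ring on C3, the bromine on C4 and the hydrogen on C9. C3-N1 and C9-C4 are drawn as triple bonds in the reactants and as ring bonds in the product. Neither of them breaks: each stays a link between the same two atoms. Both new bonds belong to one step, with one saddle point between the complex of the reactants and the product.

Each number in a solvent rests on single points at the gas-phase geometries, in electronic energy at B3LYP-D3(BJ)/def2-SVP, and is set against the gas phase; the barrier is counted from the complex of the two partners; up to 0.5 kcal/mol counts as about the same. The calculation finds a barrier of 15.3 kcal/mol in the gas phase. In acetonitrile the conductor-like model lowers the barrier by 0.2 kcal/mol and SMD lowers it by 0.6 kcal/mol: the first counts as about the same as in the gas phase. The atoms in play are the same five, C3, N1, S2, C4 and C9. In toluene the conductor-like model lowers the barrier by 0.1 kcal/mol and SMD lowers it by 0.3 kcal/mol: both count as about the same as in the gas phase. Between the two solvents in the conductor-like model the barrier differs by 0.1 kcal/mol, which counts as about the same. The propanoyl group and the aryl ring take part in no bond change. By charge is meant the IAO charge. The labelled atoms are C3, N1 and S2 of the nitrile sulfide unit and C4 and C9 of the alkyne: C3-C9 and S2-C4 form, and C3-N1 and C9-C4 go from triple bonds as drawn to ring bonds. Signs aside, the labelled atoms bear about as much charge at the transition state as at the reactant end of the path. Of every 100 steps computed alike whose labelled atoms bear about as much charge, signs aside, at the transition state, acetonitrile in the conductor-like model lowers the barrier in 46, leaves it about the same in 36 and raises it in 18: this step is one of the 36 with about the same barrier; in SMD acetonitrile lowers this step's barrier.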